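Which bonds have to be made and broken in `CO[C:2](=[CH2:4])/[CH:3]=[CH:5]/COC/[CH:8]=[CH:9]/OC>>CO[C:2]1=[CH:3][C@H:5]2COC[C@H:8]2[C@H:9](OC)[CH2:4]1`? Two bonds form, C4-C9 and C5-C8, and no bond breaks outright. Among the bonds already there, C2-C3 rises to a double bond, while C4-C2, C3-C5 and C9-C8 each drop to a single bond. Count the ring atoms in the product and you find a six-membered carbon ring fused to a five-membered ring that holds one oxygen. The step drawn here, read from left to right, is an intramolecular Diels-Alder reaction. The saddle point has a cis ring fusion, and it was optimised, with the minima on both sides, at B3LYP-D3(BJ)/def2-SVP; every other level you meet here is a single point on those geometries.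

So what is open? How high is the barrier, what separates the two sides in energy, and how far do those numbers differ from one level to the next?

Unless something else is named, an energy here is an electronic energy at B3LYP-D3(BJ)/def2-SVP in the gas phase, and a barrier is counted from the reactant at its lowest located minimum. Start from the level of the geometries, where the calculation gives a barrier of 28.3 kcal/mol in electronic energy above the reactant at its lowest located minimum at B3LYP-D3(BJ)/def2-SVP in the gas phase. For the two sides of the step it gives a reaction energy in electronic energy between the separate, relaxed molecules of the two sides at B3LYP-D3(BJ)/def2-SVP in the gas phase that comes to -34.8 kcal/mol.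

Now walk through the single points, one name at a time. The opening one yields a barrier of 35.5 kcal/mol in electronic energy above the reactant at its lowest located minimum at B3LYP/def2-SVP//B3LYP-D3(BJ)/def2-SVP in the gas phase, with a reaction energy in electronic energy between the separate, relaxed molecules of the two sides at B3LYP/def2-SVP//B3LYP-D3(BJ)/def2-SVP in the gas phase that comes to -29.2 kcal/mol. Going from B3LYP-D3(BJ)/def2-SVP to B3LYP/def2-SVP//B3LYP-D3(BJ)/def2-SVP, in electronic energy in the gas phase, raises the barrier, counted from the reactant at its lowest located minimum, by 7.2 kcal/mol. Change the basis set next, and you arrive at a barrier of 28.1 kcal/mol in electronic energy above the reactant at its lowest located minimum at B3LYP-D3(BJ)/6-31G(d)//B3LYP-D3(BJ)/def2-SVP in the gas phase, beside a reaction energy in electronic energy between the separate, relaxed molecules of the two sides at B3LYP-D3(BJ)/6-31G(d)//B3LYP-D3(BJ)/def2-SVP in the gas phase that comes to -35.4 kcal/mol. Going from B3LYP-D3(BJ)/def2-SVP to B3LYP-D3(BJ)/6-31G(d)//B3LYP-D3(BJ)/def2-SVP, in electronic energy in the gas phase, moves the barrier, counted from the reactant at its lowest located minimum, by 0.2 kcal/mol, which counts as about the same.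

What about a new functional on the original basis set? You read a barrier of 26.5 kcal/mol in electronic energy above the reactant at its lowest located minimum at PBE0-D3(BJ)/def2-SVP//B3LYP-D3(BJ)/def2-SVP in the gas phase, with a reaction energy in electronic energy between the separate, relaxed molecules of the two sides at PBE0-D3(BJ)/def2-SVP//B3LYP-D3(BJ)/def2-SVP in the gas phase that comes to -44.8 kcal/mol. Going from B3LYP-D3(BJ)/def2-SVP to PBE0-D3(BJ)/def2-SVP//B3LYP-D3(BJ)/def2-SVP, in electronic energy in the gas phase, lowers the barrier, counted from the reactant at its lowest located minimum, by 1.8 kcal/mol. Keep that functional, change the basis set, and you reach a barrier of 28.5 kcal/mol in electronic energy above the reactant at its lowest located minimum at PBE0-D3(BJ)/def2-TZVP//B3LYP-D3(BJ)/def2-SVP in the gas phase, next to a reaction energy in electronic energy between the separate, relaxed molecules of the two sides at PBE0-D3(BJ)/def2-TZVP//B3LYP-D3(BJ)/def2-SVP in the gas phase that comes to -39.8 kcal/mol. Going from B3LYP-D3(BJ)/def2-SVP to PBE0-D3(BJ)/def2-TZVP//B3LYP-D3(BJ)/def2-SVP, in electronic energy in the gas phase, moves the barrier, counted from the reactant at its lowest located minimum, by 0.3 kcal/mol, which counts as about the same.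

A last functional remains. Here the calculation gives a barrier of 34.1 kcal/mol in electronic energy above the reactant at its lowest located minimum at ωB97M-V/def2-TZVP//B3LYP-D3(BJ)/def2-SVP in the gas phase, with a reaction energy in electronic energy between the separate, relaxed molecules of the two sides at ωB97M-V/def2-TZVP//B3LYP-D3(BJ)/def2-SVP in the gas phase that comes to -38.1 kcal/mol. Going from B3LYP-D3(BJ)/def2-SVP to ωB97M-V/def2-TZVP//B3LYP-D3(BJ)/def2-SVP, in electronic energy in the gas phase, raises the barrier, counted from the reactant at its lowest located minimum, by 5.8 kcal/mol.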